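How high is the barrier of the silyl shift `C[C:5]1=[CH:2][CH:6]=[CH:9][C@H:3]1[Si:4](C)(C)C>>C[C:5]1=[CH:3][C@H:9]([Si:4](C)(C)C)[CH:6]=[CH:2]1`, and which bonds of the ring change on the way?

Si4-C3 breaks and Si4-C9 forms, and these are the only two bonds that appear or disappear as drawn. The other four changes are changes of order inside the ring: C3-C5 rises to a double bond, C6-C2 rises to a double bond, C9-C6 drops to a single bond and C2-C5 drops to a single bond. All six changes belong to the same step.

The reactant `C[C:5]1=[CH:2][CH:6]=[CH:9][C@H:3]1[Si:4](C)(C)C` is a cyclopentadiene, with the atoms C5, C2, C6, C9 and C3 in that order round a five-membered ring. C5 carries a methyl group and is double-bonded to C2, and C6 is double-bonded to C9. C3 is the one saturated ring carbon: it carries a hydrogen and the trimethylsilyl group, whose silicon is Si4. C3 and C9 are ring neighbours, so the silicon passes across a single ring bond, from one carbon to the next.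

The product `C[C:5]1=[CH:3][C@H:9]([Si:4](C)(C)C)[CH:6]=[CH:2]1` is again a cyclopentadiene with a five-membered ring. Now C9 is the saturated ring carbon, with a hydrogen and Si4 on it. C5 keeps its methyl group, and its double-bond partner is now C3; C2 has C6 as its double-bond partner. C3 and C9 each carry one hydrogen on both sides of the arrow, so no hydrogen changes place. In the reactant the silicon-bearing carbon is bonded directly to the methyl-bearing carbon; in the product one ring atom, C3, stands between them. The two structures are isomers.

The height of the saddle point between these two structures takes a calculation.

No structure was relaxed in a solvent: each number there rests on single points at the gas-phase geometries and is set against the gas phase; energies are electronic, at B3LYP-D3(BJ)/def2-SVP, the barrier counted from the minimum at the reactant end of the path; 0.5 kcal/mol or less counts as about the same.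

The shift of Si4 from C3 to C9 has, in the calculation, a barrier of 15.5 kcal/mol in the gas phase.

In acetonitrile the conductor-like model lowers the barrier by 0.1 kcal/mol and SMD lowers it by 0.2 kcal/mol: both count as about the same as in the gas phase.

In toluene the conductor-like model leaves the barrier unchanged to the tenth of a kcal/mol and SMD lowers it by 0.1 kcal/mol: both count as about the same as in the gas phase.

Between the two solvents in the conductor-like model the barrier differs by 0.1 kcal/mol, which counts as about the same.

By charge is meant the IAO charge.

The labelled atoms are the silicon Si4 and the ring carbons C2, C3, C5, C6 and C9: Si4-C3 breaks, Si4-C9 forms, C3-C5 and C6-C2 rise to double bonds, and C9-C6 and C2-C5 drop to single bonds.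

The labelled atoms bear about as much charge, whatever its sign, at the transition state as at the reactant end of the path.

In every 100 steps computed alike whose labelled atoms bear about as much charge, signs aside, at the transition state, acetonitrile in the conductor-like model lowers the barrier in 51, raises it in 16 and leaves it about the same in 33: this step belongs to the 33 with about the same barrier; in SMD acetonitrile leaves this step's barrier about the same.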